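A: In `C[C:2]1(N)[CH2:3][C:6](O)(O)[CH2:5]1>>O[C:6](O)=[CH2:3].C[C:2](N)=[CH2:5]`, what has to happen to the ring, and how far apart do two kinds of calculation place the barrier of this step?

B: The bonds to break are C6-C5 and C2-C3, and C6-C3 and C2-C5 each rise to a double bond. The steps of one class all share one pattern of changing bonds between the same elements; in this step two carbon-carbon bonds break and two carbon-carbon single bonds become double bonds; the members are steps that start from one molecule, taken from two public data sets and computed anew. The sorting looks at the changing bonds and at which of them share an atom, at nothing beyond in the molecule; the members hold up to 10 non-hydrogen atoms.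

The reactant `C[C:2]1(N)[CH2:3][C:6](O)(O)[CH2:5]1` is a four-membered carbon ring, and its members run from C2 to C3, on to C6, on to C5 and back to C2. C2 carries a methyl group and an amino group. C6 carries two hydroxyl groups. C3 and C5 are methylene carbons, and each of them is bonded to both C2 and C6. The two bonds that break lie on opposite sides of the ring and share no atom. At the saddle point the reacting atoms form a ring of four atoms. The products are two separate open-chain molecules: C3 is now the terminal methylene carbon of `[CH2:3]=[C:6](O)O`, with C6 as its partner in the new double bond, and C5 is the terminal methylene carbon of `[CH2:5]=[C:2](C)N`, with C2 as its partner.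

Barriers from the minimum at the reactant end of the path, in electronic energy, in the gas phase, on geometries optimised at B3LYP-D3(BJ)/def2-SVP. Between B3LYP-D3(BJ)/def2-SVP and ωB97M-V/def2-TZVP this step's barrier moves by +7.8 kcal/mol: from 65.8 kcal/mol to 73.6 kcal/mol. Of its class 67 steps are computed alike: for them that move has a median of +4.6 kcal/mol, and eight of ten lie between +2.3 kcal/mol and +6.7 kcal/mol: this step lies over the upper end of that span. For a next step of this class computed alike, add the class's median to its barrier at B3LYP-D3(BJ)/def2-SVP and allow 2.3 kcal/mol either way for the barrier at ωB97M-V/def2-TZVP: the sum lay that near in eight of ten or more of the steps counted. If nothing is added, this step's barrier at B3LYP-D3(BJ)/def2-SVP is 7.8 kcal/mol off the one at ωB97M-V/def2-TZVP; the class's median added gives a sum of 70.4 kcal/mol, 3.2 kcal/mol away: outside the allowance. This step is itself among the 67 steps counted.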